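`c1ccc([N+:8](=[CH2:9])[O-:6])cc1.C/[CH:3]=[CH:4]\CC#N`

Five atoms stand in the ring where the bonds change: C9, N8, O6, C4 and C3. I write the step out from left to right, with the labels in front of me: `c1ccc([N+:8](=[CH2:9])[O-:6])cc1.C/[CH:3]=[CH:4]\CC#N>>C[C@@H:3]1[CH2:9][N:8](c2ccccc2)[O:6][C@@H:4]1CC#N`. The step drawn here, read from left to right, is a 1,3-dipolar cycloaddition of a nitrone to an alkene.

I start on the left. The first reactant is `[CH2:9]=[N+:8]([O-:6])c1ccccc1`. C9 is a methylene end, joined by a double bond to N8. N8 carries the phenyl ring and a positive formal charge. O6 is joined to N8 and carries a negative formal charge. So C9 and O6 are the two ends of a unit of three atoms.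

The second reactant is `C/[CH:3]=[CH:4]\CC#N`. C3 and C4 are the two carbons of its double bond. C3 bears the methyl group. C4 bears a methylene group that carries the cyano group.

Now the right side, which is `C[C@@H:3]1[CH2:9][N:8](c2ccccc2)[O:6][C@@H:4]1CC#N`. C9 is joined to C3 there, and O6 is joined to C4. Two bonds form, C9-C3 and O6-C4. Its ring runs C9, N8, O6, C4, C3 and back to C9. C9-N8 drops to a single bond. C3-C4 drops to a single bond. The phenyl ring and the cyano group stay as drawn on both sides. This path runs through the exo transition state, with the methyl group on C3 as the reference group.

I fix my terms now. The level is B3LYP-D3(BJ)/def2-SVP in the gas phase, the energies are given in electronic energy and a barrier is counted from the complex of the two partners, unless something else is named. By bond order is meant the Wiberg bond order in the IAO basis.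

I put my eye on C9-C3 and O6-C4: at 26% of the stretch of the path in which the bonds change, the electronic energy at B3LYP-D3(BJ)/def2-SVP in the gas phase is 8.2 kcal/mol above the complex of the two partners, with C9-C3 at 2.49 Å (bond order 0.14), O6-C4 at 2.40 Å (0.12).

Where does the transition state lie? The transition state is reached at 48% of the stretch of the path in which the bonds change.

How high does it stand? The calculation gives a barrier of 11.3 kcal/mol at B3LYP-D3(BJ)/def2-SVP in the gas phase, in electronic energy, above the complex of the two partners. Beside it stands a barrier of 14.5 kcal/mol at ωB97M-V/def2-TZVP//B3LYP-D3(BJ)/def2-SVP in the gas phase, in electronic energy, above the complex of the two partners.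

Is this transition state early or late? Early or late is judged here by the bond orders: on average the two forming bonds have come 35% of their way at the transition state (early under 40%, late over 60%), which makes it early; the place on the way, in per cent of the stretch, is a second measure.

I commit to that and read on. Along the path the bonds change in one stage.

I return to C9-C3 and O6-C4: at 97% of the stretch of the path in which the bonds change, the electronic energy at B3LYP-D3(BJ)/def2-SVP in the gas phase is 19.3 kcal/mol below the complex of the two partners, with C9-C3 at 1.59 Å (bond order 0.95), O6-C4 at 1.63 Å (0.84).

The path goes on beyond the point at 97% of that stretch: the energy there is still 9.0 kcal/mol above the minimum at the product end of the path. The step comes out with a reaction energy of -28.3 kcal/mol at B3LYP-D3(BJ)/def2-SVP in the gas phase, in electronic energy, between the minima at the two ends of the path.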